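Bonds to make and break in `Clc1cccc(-c2cc[n:3]cc2)c1.[CH2:7]1[O:9][O:6]1>>Clc1cccc(-c2cc[n+:3]([O-:9])cc2)c1.[CH2:7]=[O:6]`: N3-O9 has to form, and O9-O6 and O9-C7 have to break. As drawn, from left to right, this step is an oxidation of a pyridine at nitrogen to its N-oxide by a dioxirane.

The nitrogen partner, `Clc1cccc(-c2cc[n:3]cc2)c1`, has two six-membered rings joined by a single carbon-carbon bond. One is the pyridine ring, with N3 as its only ring heteroatom. N3 is bonded to two ring carbons, carries no hydrogen and no substituent, and has no formal charge. The link to the other ring stands on the carbon para to N3, so both carbons flanking N3 bear hydrogen. The other ring is a benzene ring with a chlorine meta to the link: one ring carbon lies between the two substituted carbons.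

The oxidant, `[CH2:7]1[O:9][O:6]1`, is a three-membered ring of C7, O9 and O6. C7 is a methylene carbon with two hydrogens, bonded to both oxygens, and the two oxygens are bonded to each other, so the ring contains a peroxide link. Neither oxygen bears a formal charge, and O9 is the one passed to N3.

New in `Clc1cccc(-c2cc[n+:3]([O-:9])cc2)c1` is the N3-O9 bond: N3 now bears a formal plus charge and O9, with no other bond, a formal minus charge. The rest of the three-membered ring leaves as formaldehyde, `[CH2:7]=[O:6]`, in which O6-C7 rises to a double bond.

Barriers from the separated molecules, in electronic energy, in the gas phase, on geometries optimised at B3LYP-D3(BJ)/def2-SVP. 24.3 kcal/mol at M06-2X/def2-TZVP, 20.8 kcal/mol at ωB97M-V/def2-TZVP: this step's barrier moves by -3.5 kcal/mol between the two. The median move among 33 steps of its class computed alike is -3.4 kcal/mol; between -3.6 kcal/mol and -3.2 kcal/mol fall eight of ten moves: this step lies inside that span. For a next step computed alike expect the barrier at ωB97M-V/def2-TZVP within 0.2 kcal/mol of its barrier at M06-2X/def2-TZVP plus the class's median: the sum lay that near in eight of ten or more of the steps counted. The bare distance between this step's two barriers is 3.5 kcal/mol; after the median is added the sum, 20.9 kcal/mol, stands 0.1 kcal/mol away, within the allowance. The 33 steps counted do not include this step.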